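`C[C:4]1=[CH:8]C[CH:9]=[CH:1]1.FC(F)[CH:6]=[O:2]`

What happens to this reaction when the methyl group on C4 of the diene is replaced by a trimethylsilyl group?

Good question, and we can start from the drawings alone. The diene is `CC1=CCC=C1` and its partner is the aldehyde `[O:2]=[CH:6]C(F)F`, which bears a difluoromethyl group on its carbonyl carbon C6. With the atoms labelled, the methyl member runs as `C[C:4]1=[CH:8]C[CH:9]=[CH:1]1.FC(F)[CH:6]=[O:2]>>C[C:4]1=[CH:1][C@@H:9]2C[C@H:8]1[O:2][C@@H:6]2C(F)F`, and the other member starts from `C[Si](C)(C)[C:4]1=[CH:8]C[CH:9]=[CH:1]1`. Two bonds form: C9-C6 and C8-O2. C6-O2, C4-C8 and C1-C9 drop to single bonds and C1-C4 rises to a double bond.

Now find the group. C4 gains no new bond itself. It is bonded directly to C8, the ring carbon that takes up O2. So the group sits next to an atom that gains a bond, and that atom is the one bound for O2.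

Before any calculation, what could one say? The forecaster reasoned that the two fluorines would leave the aldehyde electron poor, so the diene should supply the electrons. It reasoned that the methyl group would add some electron density to the diene and would leave the path of O2 open. The trimethylsilyl group was thought to be a weaker donor on this carbon. The forecaster argued that its three methyls would also get in the way as O2 comes toward C8. The forecaster expected the methyl member to have the lower barrier and guessed a gap between the two.

Now the energies: here the level is ωB97M-V/def2-TZVP//B3LYP-D3(BJ)/def2-SVP in the gas phase, energies are told in electronic energy and a barrier is measured from the separated molecules, save where something else is named. The blind forecast that the methyl member would have the lower barrier does not hold: the barrier in electronic energy above the separated molecules at ωB97M-V/def2-TZVP//B3LYP-D3(BJ)/def2-SVP in the gas phase for the methyl member, 13.0 kcal/mol, is higher than that for the trimethylsilyl member, 11.5 kcal/mol. On the size of the difference, the blind forecast of 1.2 kcal/mol for the gap by which the methyl member would lie below the other, both barriers taken in electronic energy above the separated molecules at ωB97M-V/def2-TZVP//B3LYP-D3(BJ)/def2-SVP in the gas phase, came out 2.7 kcal/mol too large. Going from methyl to trimethylsilyl, the barrier in electronic energy above the separated molecules at ωB97M-V/def2-TZVP//B3LYP-D3(BJ)/def2-SVP in the gas phase of the trimethylsilyl member lies 1.5 kcal/mol below that of the methyl member.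

So what do the two transition states look like? One definition comes first: by bond order is meant the Wiberg bond order in the IAO basis, by charge the IAO charge, at B3LYP-D3(BJ)/def2-SVP. The group stands beside C8. The bonds to ask about are C8-O2 and its partner C9-C6. At the transition state of the methyl member, C8-O2 is less advanced than C9-C6, and C9-C6 is further along than C8-O2 at the transition state of the trimethylsilyl member. Then look at the atom beside the group: the calculation places -0.01 e on C8 at the transition state of the methyl member and 0.01 e on C8 at the transition state of the trimethylsilyl member. For the remaining measures, the two members are about the same in the mean share of their change in bond order that the two forming bonds have made, the charge on C9, the charge on C6, the charge on O2 and the synchronicity, all at the transition state. Along the path, the transition state is central in both members.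

Where does the step end? The methyl member ends at `CC1=C[C@@H]2C[C@H]1O[C@@H]2C(F)F` and the trimethylsilyl member at `C[Si](C)(C)C1=C[C@H]2C[C@@H]1O[C@H]2C(F)F`. For the pair, the reaction energy in electronic energy between the separate, relaxed molecules of the two sides at ωB97M-V/def2-TZVP//B3LYP-D3(BJ)/def2-SVP in the gas phase for the trimethylsilyl member, -20.9 kcal/mol, is lower than that for the methyl member, -19.8 kcal/mol. Finally, the comparison of barriers can be made once more: the barrier in electronic energy above the separated molecules at B3LYP-D3(BJ)/def2-SVP in the gas phase for the methyl member, 8.7 kcal/mol, is higher than that for the trimethylsilyl member, 6.8 kcal/mol.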